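`[CoH:1]<-1(<-[CH2:4]=[CH:3]1[C@@H]1OC(CCc2ccccc2)=N[C@H]1CO)(<-[P:2](C)(C)C)(<-[C-:6]#[O+])<-[C-]#[O+]`

Beside the cobalt centre Co1 sit a hydride, H1, and an alkene held side-on through C3 and C4. Carbon C3 carries an oxazoline ring, and that ring bears a hydroxymethyl group and a phenethyl group on its other carbons. The step runs as follows: `[CoH:1]<-1(<-[CH2:4]=[CH:3]1[C@@H]1OC(CCc2ccccc2)=N[C@H]1CO)(<-[P:2](C)(C)C)(<-[C-:6]#[O+])<-[C-]#[O+]>>[Co:1]([C@H:3]([C@@H]1OC(=N[C@H]1CO)CCc1ccccc1)[CH3:4])(<-[C-:6]#[O+])(<-[P:2](C)(C)C)<-[C-]#[O+]`. At the start Co1 carries trimethylphosphine and two carbon monoxide ligands. The labelled carbon monoxide ligand is the one bonded through C6, and P2 is the phosphorus of the phosphine. The drawing shows an insertion of an alkene into a cobalt-hydrogen bond that gives the branched alkyl. In the end form Co1 is bonded to C3, C4 is a methyl group carrying the former H1, and C3 is drawn as a stereocentre. The oxazoline ring keeps its drawn stereocentres in both forms. C4-H1 forms, and Co1-H1 and Co1-C4 pass into an agostic contact. The drawing leaves it out, but at the end H1 and C4 are still held by Co1, an agostic contact. A neural network potential named OrbMol v2 yielded the energies and geometries; OrbMol v2 was fitted to ωB97M-V/def2-TZVPD, and a small network trained at this level on similar steps corrected energies and geometries alike.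

The drawing settles the connectivity and leaves several matters open, and each is taken in turn. Must the alkene turn on the metal before H1 can reach C4? At the start the alkene is already lined up with the bond from Co1 to H1. Which ligand stands opposite the hydride, and does it keep that place through the step? On Co1, P2 starts opposite H1, and at the end it still stands opposite H1. How many ligand arrangements and how many reactive sites enter the account? One arrangement of the ligands was computed, and no other reactive group of the molecule was tested. Which spin state was taken? The complex was computed as a singlet at all three points.

With these settled, the shape can be followed along the path, starting at the hydrogen in transit. C4-H1 runs from 1.68 Å at the saddle to 1.22 Å after the step. Co1-H1 measures 1.49 Å in the transition structure, against 1.48 Å before the step and 1.64 Å after the step. At the transition state Co1-C4 is 2.11 Å; it is 2.16 Å before the step and 2.13 Å after the step. The alkene carbons and the metal-bound C3 come next. Before the step C3-C4 is 1.37 Å, at the saddle point 1.40 Å, after the step 1.47 Å. Co1-C3 runs from 2.08 Å in the transition structure to 1.98 Å after the step. The angle C3-Co1-H1 measures 91° in the transition state. The ligands held on Co1 take part as well. Co1-P2 passes from 2.19 Å before the step to 2.16 Å at the saddle point and to 2.13 Å after the step. At the saddle point Co1-C6 measures 1.78 Å; it is 1.76 Å before the step and 1.82 Å after the step.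

What does the passage cost, and where does it end? Barriers are counted from the starting form, in gas-phase electronic energy. The step requires a climb of 1.7 kcal/mol to the saddle point. The path was followed from a single initial conformer. The step ends 3.2 kcal/mol below its start. How firmly do these energies stand? In one direction, forward or back, the barrier lies near the method's error. Electronic energies hold no zero-point energy, and a hydrogen moves in this step. The drawing fixed which carbon ends on cobalt, and the calculation did not choose it.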